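`COC(=O)[CH:7]=[N+:3]=[N-:2].FC(F)[C:1]#[CH:9]`

Notes to self. The ring to keep in view is made of the five reacting atoms at the saddle point, C7, N3, N2, C1 and C9, in this step: `COC(=O)[CH:7]=[N+:3]=[N-:2].FC(F)[C:1]#[CH:9]>>COC(=O)[C@@H:7]1[N:3]=[N:2][C:1](C(F)F)=[CH:9]1`. The step drawn here, read from left to right, is a 1,3-dipolar cycloaddition of a diazo compound to an alkyne.

Read the left side atom by atom. C7 carries the methyl ester group and one hydrogen and is double-bonded to N3, which bears the formal plus charge. N2, at the end of the chain, bears the formal minus charge. In the other molecule, C1 carries the difluoromethyl group, and C9 is the terminal carbon with its hydrogen. Two bonds form: C7-C9 is one new bond, and N2-C1 is the other. C7-N3 drops to a single bond. C9-C1 is triple on the left and double on the right. The product is a five-membered ring with a nitrogen-nitrogen double bond and a carbon-carbon double bond, with the ester group on C7 and the difluoromethyl group on C1.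

The saddle point of this step has the ester carbonyl group s-trans to the reacting C7-N3 double bond. It and the minima on both sides were optimised at B3LYP-D3(BJ)/def2-SVP, and B3LYP/def2-SVP and ωB97X-D/def2-TZVP are single points on those geometries. What does leaving the level of the geometry do to the barrier, and in which direction? How high is the barrier at each of these levels? For the energies, the level is B3LYP-D3(BJ)/def2-SVP in the gas phase and the energies are given in electronic energy, unless something else is named; a barrier is counted from the separated molecules.

Shifts go into these notes ahead of barriers. Start with the level that keeps the basis set of the optimisation. From B3LYP-D3(BJ)/def2-SVP to B3LYP/def2-SVP//B3LYP-D3(BJ)/def2-SVP the barrier, counted from the separated molecules, rises by 5.8 kcal/mol; both barriers are in electronic energy in the gas phase. Then comes the level with another functional and another basis set. From B3LYP-D3(BJ)/def2-SVP to ωB97X-D/def2-TZVP//B3LYP-D3(BJ)/def2-SVP the barrier, counted from the separated molecules, rises by 5.8 kcal/mol; both barriers are in electronic energy in the gas phase.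

Now for the heights. For this saddle point, the barrier in electronic energy above the separated molecules in the gas phase, always with the saddle point and the minima on both sides as optimised at B3LYP-D3(BJ)/def2-SVP, comes to 12.7 kcal/mol at B3LYP-D3(BJ)/def2-SVP, 18.5 kcal/mol at B3LYP/def2-SVP and 18.5 kcal/mol at ωB97X-D/def2-TZVP.

One question remains: what separates the two ends of the step? The step as drawn comes out with a -48.5 kcal/mol reaction energy in electronic energy between the separate, relaxed molecules of the two sides at B3LYP-D3(BJ)/def2-SVP in the gas phase. Next in these notes stands a -43.0 kcal/mol reaction energy in electronic energy between the separate, relaxed molecules of the two sides at B3LYP/def2-SVP//B3LYP-D3(BJ)/def2-SVP in the gas phase. The final entry is a -48.9 kcal/mol reaction energy in electronic energy between the separate, relaxed molecules of the two sides at ωB97X-D/def2-TZVP//B3LYP-D3(BJ)/def2-SVP in the gas phase.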